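Let us put the step on the board and read it from left to right: `COC(=O)C[C@@H](C)[CH:6]=[O+:8][BH3-:7]>>COC(=O)C[C@@H](C)[CH2:6][O:8][BH2:7]`. We start at C6. It is the carbon drawn double to O8, and it carries one hydrogen of its own. Its carbon neighbour is a stereocentre that bears a methyl group and a methylene, and that methylene leads on to the methyl ester, whose carbonyl carbon stands three bonds from C6. No ring appears on either side of the arrow. O8 has two bonded neighbours on both sides, C6 and B7, and on the left it carries the formal plus charge. B7 carries the formal minus charge on the left and has three hydrogens, one of them the named H7. On the right, C6 carries two hydrogens, the former H7 and the one it had, B7 has two hydrogens, and both formal charges are gone. The stereocentre, the methyl group and the ester group are drawn alike on both sides.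

The step drawn here, read from left to right, is a hydride shift from boron to carbon in the Lewis adduct of a borane and a carbonyl compound.

So H7-C6 forms and B7-H7 breaks. C6-O8 drops to a single bond in the drawing, and B7-O8 is drawn single on both sides.

Two conventions come next, ahead of any numbers. For all that comes, energies are given in electronic energy at B3LYP-D3(BJ)/def2-SVP in the gas phase, unless something else is named, and a barrier is counted from the minimum at the reactant end of the path. Likewise, by bond order is meant the Wiberg bond order in the IAO basis, by charge the IAO charge.

H7 has to pass from B7 to C6. Where on the path does the transition state lie? The transition state comes at 9% of the stretch of the path in which the bonds change. How far have the bond changes come at that transition state? Judged by how far the bond changes have come at the transition state, 10% on average (under 40% early, over 60% late), the transition state is early; the per cent of the stretch says where it lies on the way, which is another measure. And how high does the transition state stand? In the calculation the climb comes out as a barrier of 16.4 kcal/mol in electronic energy above the minimum at the reactant end of the path at B3LYP-D3(BJ)/def2-SVP in the gas phase. Beside it stands a barrier of 15.0 kcal/mol in electronic energy above the minimum at the reactant end of the path at ωB97M-V/def2-TZVP//B3LYP-D3(BJ)/def2-SVP in the gas phase. The path has a single stage.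

We now keep our eyes on H7, on C6 and on B7. 51% into the stretch of the path in which the bonds change, the electronic energy at B3LYP-D3(BJ)/def2-SVP in the gas phase stands at 1.1 kcal/mol above the minimum at the reactant end of the path; H7-C6 is 1.24 Å long (bond order 0.61), B7-H7 is 1.46 Å long (0.29). C6 and B7 stay the atoms to watch as we go on along the path. 97% into that stretch the energy stands at -9.2 kcal/mol; H7-C6 is 1.12 Å long (bond order 0.88), B7-H7 is 1.99 Å long (0.05). At 97% of that stretch the path is not yet at its end: the energy there lies 27.6 kcal/mol above the minimum at the product end of the path. For the whole step the calculation gives a -36.8 kcal/mol reaction energy in electronic energy between the minima at the two ends of the path at B3LYP-D3(BJ)/def2-SVP in the gas phase.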